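`c1ccc([C:10]([CH:1]=[C:8]=[O:9])=[O:4])cc1.FC(F)(F)[C:7]#[CH:6]>>FC(F)(F)[c:7]1[c:8](=[O:9])[cH:1][c:10](-c2ccccc2)[o:4][cH:6]1`

`c1ccc([C:10]([CH:1]=[C:8]=[O:9])=[O:4])cc1.C[C:7]#[CH:6]>>C[c:7]1[c:8](=[O:9])[cH:1][c:10](-c2ccccc2)[o:4][cH:6]1`

Read from left to right, both reactions drawn here are of one class: each is a [4+2] cycloaddition of an alpha-oxoketene with an alkyne to a 4H-pyran-4-one.

The trifluoromethyl member and the methyl member start from one and the same alpha-oxoketene. In it a benzene ring carries the ketone carbon C10, whose oxygen is O4; C10 is bonded to C1, a carbon with one hydrogen, and C1 is double-bonded to the ketene carbon C8, which carries O9. The partner in both is a terminal alkyne, with C6 as the end that holds a hydrogen and C7 as the inner carbon. Two bonds form, the same two in both reactions: O4-C6 and C8-C7. No bond breaks outright in the drawing. O4-C10 drops to a single bond, C1-C8 drops to a single bond, and C10-C1 rises to a double bond. C6-C7 starts as the triple bond of the alkyne and ends as a double bond in the ring. The one change between the members is the group on C7: a trifluoromethyl group in the trifluoromethyl member, a methyl group in the methyl member. That group sits directly on a reacting atom, the carbon that gains the new bond to C8, while C6 carries its hydrogen. Each product is a six-membered ring holding one oxygen. Around the ring run O4, C6, C7, C8, C1 and C10, with O9 as the carbonyl oxygen on C8, the phenyl group on C10, and the changed group on C7 beside that carbonyl.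

The numbers compared are electronic energies at B3LYP-D3(BJ)/def2-SVP; for either member a barrier is the height above the separated molecules; each structure is the one optimised in the gas phase, and the solvent model is laid on it by a single point; two barriers that lie 1.0 kcal/mol or less apart count as too close to call. For the trifluoromethyl member the barrier in the gas phase is 14.0 kcal/mol, for the methyl member it is 16.5 kcal/mol: the two lie 2.5 kcal/mol apart, and the trifluoromethyl member has the lower barrier. In a conductor-like polarizable continuum model of toluene, the trifluoromethyl member has a barrier of 15.4 kcal/mol and the methyl member one of 18.3 kcal/mol: the two lie 2.9 kcal/mol apart, and the trifluoromethyl member has the lower barrier. Going from the gas phase to the conductor-like model of toluene, the barrier of the trifluoromethyl member moves by +1.4 kcal/mol, that of the methyl member by +1.8 kcal/mol: the gap (the methyl member's barrier less the trifluoromethyl member's) goes from +2.5 kcal/mol to +2.9 kcal/mol and so moves by 0.4 kcal/mol. Taking the counted pairs of the class together, 299 pairs of 216 reactions, a gap moves by 0.2 kcal/mol in the median where a barrier moves by 1.4 kcal/mol (sizes alone), and by 0.4 kcal/mol or less in eight pairs of ten; among the 196 pairs with a called gap in the gas phase the order is the same in the conductor-like model of toluene for 181, the other way round for none and too close to call for 15; the count holds this pair too. If a further pair of this class is in question, the gap in the gas phase stands for the gap in the conductor-like model of toluene, give or take 0.4 kcal/mol in eight cases of ten; a single barrier is another matter: its median move, 1.4 kcal/mol, is at least twice the gap's, 0.2 kcal/mol; the 0.4 kcal/mol comes from the spread of the gaps' moves and holds nothing of the error of the continuum model. For this pair the gap's move is 0.4 kcal/mol: within the 0.4 kcal/mol of eight in ten; and the order stands: the lower barrier is the trifluoromethyl member's in the gas phase and in the conductor-like model of toluene.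

How often such an estimate holds was counted on some computed cases of the class; for further cases it may hold less often.

On the same geometries the more reliable ωB97M-V/def2-TZVP gives gas-phase barriers of 21.7 kcal/mol for the trifluoromethyl member and 24.8 kcal/mol for the methyl member.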